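`O=[C:7]1[CH2:4][C:5](Cl)=[C:9](C(F)(F)F)[CH2:2][O:8]1>>O=[C:7]=[O:8].FC(F)(F)[C:9]([C:5](Cl)=[CH2:4])=[CH2:2]`

`N#Cc1ccc([C:5]2=[C:9](C(F)(F)F)[CH2:2][O:8][C:7](=O)[CH2:4]2)cc1>>N#Cc1ccc([C:5]([C:9](C(F)(F)F)=[CH2:2])=[CH2:4])cc1.O=[C:7]=[O:8]`

One class holds both reactions shown: taken from left to right as drawn, either one is a retro-hetero-Diels-Alder loss of carbon dioxide from a 3,6-dihydro-2-pyranone to a diene.

The chloro member and the 4-cyanophenyl member share the same six-membered ring, with one oxygen in the ring and a carbonyl group beside it. Both also carry a trifluoromethyl group on C9. On the left-hand side of each reaction stands that single ring compound. On the right-hand side stand two molecules: carbon dioxide and an open-chain diene.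

The same changes apply to both members. Two bonds are gone on the right-hand side: C4-C7 and C2-O8. Breaking them opens the ring and frees C7 and O8 as part of the carbon dioxide, where O8-C7 rises to a double bond. In the diene, C4-C5 rises to a double bond and C9-C2 rises to a double bond, while C5-C9 drops to a single bond. The chain of C4, C5, C9 and C2 now has a methylene end at C4 and another at C2.

The one group that is changed sits on C5: a chlorine atom in the chloro member, a 4-cyanophenyl ring in the 4-cyanophenyl member. C5 is itself an atom whose bonds change, and it stands next to C4, which loses its bond to C7. On the left-hand side the group is on a ring carbon; on the right-hand side it is on an inner carbon of the diene. The cyano group stands further off, across the benzene ring from C5.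

Two reaction energies within 1.0 kcal/mol of each other are too close to call; otherwise the more negative one is named as the lower; the four reaction energies are electronic energies, computed for the gas phase; the four numbers rest on the structures optimised at B3LYP-D3(BJ)/def2-SVP; either member's reaction energy is a difference between the separate, relaxed molecules of the two sides: right-hand side less left-hand side.

At B3LYP-D3(BJ)/def2-SVP, 0.4 kcal/mol is computed as the reaction energy of the chloro member, 2.4 kcal/mol as that of the 4-cyanophenyl member; the chloro member's reaction energy is the lower of the two, by 2.0 kcal/mol.

The chloro member has a reaction energy of -0.7 kcal/mol at ωB97M-V/def2-TZVP, the 4-cyanophenyl member one of 0.4 kcal/mol: a difference of 1.1 kcal/mol, and the chloro member lies lower.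

The 4-cyanophenyl member's reaction energy less the chloro member's equals the energy of an exchange on paper, in which the 4-cyanophenyl member's reaction runs forwards and the chloro member's backwards.

The shifts from B3LYP-D3(BJ)/def2-SVP to ωB97M-V/def2-TZVP are -1.1 kcal/mol (the chloro member) and -2.0 kcal/mol (the 4-cyanophenyl member); the difference was +2.0 kcal/mol and becomes +1.1 kcal/mol: a change of 0.9 kcal/mol.

In this class, where 387 pairs of 306 reactions are counted, by size, reaction energies shift by 1.3 kcal/mol in the median and differences change by 0.4 kcal/mol; eight in ten differences change by no more than 1.2 kcal/mol; a lower member is named at B3LYP-D3(BJ)/def2-SVP in 285 pairs; at ωB97M-V/def2-TZVP that member stays lower in 254, gives way in none, and the call is too close in 31; that count includes this pair.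

On a further pair from this class, take the difference at ωB97M-V/def2-TZVP to be its value at B3LYP-D3(BJ)/def2-SVP: within 1.2 kcal/mol of that value eight times out of ten; in 254 of the 285 ranked pairs the lower member stays the same; the 0.4 kcal/mol of a difference compares with 1.3 kcal/mol for a reaction energy on its own: at least double; the accuracy of either level is not what these counts test.

The rule, applied to this pair, misses by 0.9 kcal/mol, within the 1.2 kcal/mol allowed; the chloro member stays the lower member, at B3LYP-D3(BJ)/def2-SVP and at ωB97M-V/def2-TZVP.

How often such an estimate holds was counted on some computed cases of the class; for further cases it may hold less often.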